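`[CH2:6]=[O+:4][O-:9].N#Cc1ccc([CH:1]=[CH2:8])cc1`

C6-C8 and O9-C1 are the two bonds to be made, and the step as drawn is `[CH2:6]=[O+:4][O-:9].N#Cc1ccc([CH:1]=[CH2:8])cc1>>N#Cc1ccc([C@H:1]2[O:9][O:4][CH2:6][CH2:8]2)cc1`.

As drawn, from left to right, this step is a 1,3-dipolar cycloaddition of a carbonyl oxide to an alkene.

What are the two molecules on the left? One is `[CH2:6]=[O+:4][O-:9]`, a chain of three atoms: the methylene carbon C6 carries a double bond to O4, O4 bears a positive formal charge, and O9 at the other end bears a negative one. The other is `[CH2:8]=[CH:1]c1ccc(C#N)cc1`, a benzene ring with a cyano group and a vinyl group para to each other. C1 is the vinyl carbon joined to that ring, and C8 is the terminal methylene carbon.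

What stands on the right? The single product, `N#Cc1ccc([C@@H:1]2[CH2:8][CH2:6][O:4][O:9]2)cc1`, is a neutral five-membered ring of three carbons and two adjacent oxygens. Its ring atoms run C1, O9, O4, C6, C8 and back to C1.

What becomes of the two double bonds? C6-O4 drops to a single bond. C8-C1 drops to a single bond.

What sits at the reacting atoms on the product side? C1 carries one hydrogen and the cyanophenyl ring, and it is a stereocentre, drawn with one configuration. C6 and C8 each carry two hydrogens.

By reaction energy is meant the difference between the separate, relaxed molecules of the two sides; the two levels differ in how the energy is computed, not in the structures: the geometries are those of B3LYP-D3(BJ)/def2-SVP; the energies are electronic, in the gas phase.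

This step's reaction energy is -65.8 kcal/mol at B3LYP-D3(BJ)/def2-SVP and -59.1 kcal/mol at B3LYP-D3(BJ)/def2-TZVP: the reaction energy shifts by +6.7 kcal/mol.

Among the 241 steps counted for this class, the same change of level shifts the reaction energy by +7.1 kcal/mol in the median, by +6.5 kcal/mol to +8.1 kcal/mol in eight of ten; among those counted, this step lies inside that span.

As to a further step of the class, the reaction energy at B3LYP-D3(BJ)/def2-TZVP is estimated as the one at B3LYP-D3(BJ)/def2-SVP plus 7.1 kcal/mol, with a margin of 1.0 kcal/mol, that span's farthest reach from its median; it is the shift's spread that the margin measures: how near either level comes to the true value is another matter.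

On this step: -65.8 kcal/mol plus 7.1 kcal/mol gives -58.7 kcal/mol; the calculation at B3LYP-D3(BJ)/def2-TZVP has -59.1 kcal/mol, a gap of 0.4 kcal/mol, inside the margin. With the geometries unchanged, a better level, ωB97M-V/def2-TZVP, gives this step a reaction energy of -70.4 kcal/mol.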